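The drawn reactant `C=[C:2](C/[C:1](N)=[CH:3]/N)[OH:5]` carries a hydroxyl group, O5, on C2 and one amino group each on C1 and C3, and it leads to `C=[C:2]1C[C:1]1(N)[CH:3](N)[OH:5]`. A class here gathers steps in which the same bonds change; in this step a carbon-carbon bond forms, a carbon-oxygen bond forms, a carbon-oxygen bond breaks and a carbon-carbon double bond becomes a single bond; its fellow members are steps that start from one molecule, from a public data set, recomputed here. The sorting looks at the changing bonds and at which of them share an atom, at nothing beyond in the molecule; the members hold up to 10 non-hydrogen atoms. C1 and C3 share a double bond, and C3 bears one hydrogen atom beside its amino group. C2 holds a double bond to a terminal methylene carbon, and a second methylene carbon links C2 to C1. Two bonds form in the step and one breaks: C2-C1 forms, C3-O5 forms and C2-O5 breaks, which hands the hydroxyl group from C2 to C3. C1-C3 drops to a single bond. At the saddle point the reacting atoms C1, C2, C3 and O5 form a ring of four atoms. New in the product is a three-membered carbocycle of C1, C2 and the linking methylene carbon. C1 is a ring atom bearing the amino group and C3 as its two substituents, C2 is a ring atom free of oxygen whose double bond runs to the terminal methylene carbon, and C3 is an open-chain carbon bearing an amino group, a hydroxyl group and one hydrogen atom. Measured from the minimum at the reactant end of the path, the two barriers share one level, B3LYP-D3(BJ)/def2-SVP in the gas phase, which also gave geometries and harmonic frequencies; in this class one molecule passes through the saddle point. Vibrations keep half a quantum each even at absolute zero: the zero-point energy; its change on the way to the saddle point goes into the barrier. This step has an electronic barrier of 80.2 kcal/mol; with zero-point energy it stands at 77.8 kcal/mol: a correction of -2.4 kcal/mol. 120 steps counted for the class: a median correction of -2.5 kcal/mol, four in five between -3.4 kcal/mol and -1.7 kcal/mol; this step's correction lies inside that range. With 2.5 kcal/mol taken off, the electronic barrier met the barrier with zero-point energy within 0.9 kcal/mol in at least four of five counted steps; the same serves for a further step of the class. Here: 80.2 kcal/mol less 2.5 kcal/mol leaves 77.7 kcal/mol, against 77.8 kcal/mol computed: 0.1 kcal/mol apart, inside the margin.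

How often such an estimate holds was counted on some computed cases of the class; for further cases it may hold less often.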